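The groups at the reacting atoms can be read from the drawing: `C[C@@H:5](c1ccoc1)[OH:4].C[N:6]=[CH2:7]>>C[C:5](c1ccoc1)=[O:4].C[NH:6][CH3:7]`. The step drawn here, read from left to right, is an uncatalysed transfer of two hydrogens from an alcohol to an imine. The alcohol `C[C@H:5]([OH:4])c1ccoc1` has four substituents on C5: a methyl group, the hydroxyl oxygen O4, the hydrogen H5 and a furan ring, a five-membered ring of four carbons and one oxygen, joined through a carbon one atom removed from the ring oxygen. O4 bears the hydrogen H4. C5 is a stereocentre in the alcohol as drawn. The imine `[CH2:7]=[N:6]C` has a methyl group on N6 and two hydrogens on C7, and a double bond joins C7 to N6. H5 passes from C5 to C7: H5-C5 breaks and H5-C7 forms. H4 passes from O4 to N6: O4-H4 breaks and H4-N6 forms. C5-O4 rises to a double bond in the ketone `C[C:5](=[O:4])c1ccoc1`, where C5 is no stereocentre. C7-N6 drops to a single bond in the amine `C[NH:6][CH3:7]`, where C7 is a methyl carbon holding the former H5 and N6 bears the former H4. Every barrier is taken from the separated molecules; barriers are told in electronic energy, at B3LYP-D3(BJ)/def2-SVP; no structure was relaxed in a solvent model: each such model acts on the gas-phase geometries as they are. This step's barrier stands at 16.1 kcal/mol in the gas phase and at 17.4 kcal/mol in a conductor-like polarizable continuum model of acetonitrile; the shift with the change of medium is +1.3 kcal/mol. Looking at all 167 counted steps of this class, a median shift of +1.3 kcal/mol is found, and a span of +0.6 kcal/mol to +1.9 kcal/mol for eight of ten; this step is one of the counted; it lies within that span. Turning to a further step of this class, its barrier in the gas phase plus 1.3 kcal/mol stands for the one in the conductor-like model of acetonitrile, the margin being 0.7 kcal/mol (so far does the span reach from its median); no error of a continuum model is in that margin, only the spread of the shift; at 0.7 kcal/mol the margin is over half of the median's 1.3 kcal/mol: the rule says which way the barrier shifts rather than how far. For the step at hand, 16.1 kcal/mol plus 1.3 kcal/mol gives 17.4 kcal/mol, the very value computed in the conductor-like model of acetonitrile, to the tenth; the barrier in the gas phase, left as it is, lies 1.3 kcal/mol from the value computed in the conductor-like model of acetonitrile. This step's gas-phase barrier is better taken from ωB97M-V/def2-TZVP, which on the same geometries gives 27.1 kcal/mol.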